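`O=C(C(F)(F)F)/[CH:2]=[S+:3]/[O-:5].C[C:7](C)=[CH:4]CC#N`

The ring at issue has five atoms, C2, S3, O5, C4 and C7, and the drawing brings them together in `O=C(C(F)(F)F)/[CH:2]=[S+:3]/[O-:5].C[C:7](C)=[CH:4]CC#N>>C[C:7]1(C)[C@@H:2](C(=O)C(F)(F)F)[S:3][O:5][C@@H:4]1CC#N`. The step drawn here, read from left to right, is a 1,3-dipolar cycloaddition of a sulfine (a thiocarbonyl oxide) to an alkene. This sulfine has two forms, and this step starts from the one with the larger group on carbon across from the oxygen; its barrier and reaction energy count from that form alone. Of the two molecules, partner A is `O=C(/[CH:2]=[S+:3]/[O-:5])C(F)(F)F`, which bears C2, S3 and O5, and partner B is `C[C:7](C)=[CH:4]CC#N`, which bears C4 and C7.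

Read from the drawing, two bonds form: C2-C7 and O5-C4. C2-S3 and C7-C4 each drop to a single bond. S3 carries a formal positive charge and O5 a formal negative one, and the product shows neither charge. In the product S3 is bonded to both C2 and O5, and all five ring atoms are joined by single bonds. C2 bears one hydrogen and a carbonyl group that carries a trifluoromethyl group. C7 bears two methyl groups, and C4 bears one hydrogen and a cyanomethyl group. C7 therefore ends up with four carbon neighbours.

For the questions ahead, the charges are IAO charges and the bond orders are of Wiberg's kind, in the IAO basis, at B3LYP-D3(BJ)/def2-SVP. How far have the new bonds come at the transition state? Which partner gives electrons to the other? How high is the barrier, and where does the step end?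

Geometry comes first. The shape of this transition state is exo for the cyanomethyl group, with the carbonyl group on C2 s-trans. The path runs in one stage. The optimised structure has lengths of 2.33 Å for C2-C7 and 2.03 Å for O5-C4 at the transition state. The finished ring has C2-C7 at 1.57 Å at the product end of the path and O5-C4 at 1.41 Å.

In terms of bond order, C2-C7 stands at 34% of its change in bond order at the transition state, and O5-C4 stands at 39% of its change in bond order. The two forming bonds have made 37% of their change in bond order on average, with a synchronicity of 0.93 at the transition state. The ring bonds already present in the partners appear as C2-S3 with a bond order of 1.24 at the transition state, C7-C4 with a bond order of 1.40 and S3-O5 with a bond order of 1.13. The transition state is early.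

Which partner supplies the electrons? The frontier orbitals offer two routes, and the gap from the HOMO of partner A to the LUMO of partner B at B3LYP-D3(BJ)/def2-SVP, 8.1 eV, is larger than the gap from the HOMO of partner B to the LUMO of partner A at B3LYP-D3(BJ)/def2-SVP, 3.1 eV. In the charge count, partner B has given up 0.21 e of charge at the transition state. The alkene carbon C4 shows a charge of -0.17 e on C4 at the reactant end of the path and a charge of -0.03 e on C4 at the transition state.

Energies come next. Unless the sentence names something else, read every energy as electronic energy at ωB97M-V/def2-TZVP on geometries from B3LYP-D3(BJ)/def2-SVP in the gas phase and every barrier as measured from the complex of the two partners. What does it cost to bend the two partners into shape? The electronic distortion energy of partner A at B3LYP-D3(BJ)/def2-SVP in the gas phase, 15.4 kcal/mol, is larger than that of partner B, 13.2 kcal/mol. Set against that cost is an electronic interaction energy of -22.9 kcal/mol between the two distorted partners at the transition state at B3LYP-D3(BJ)/def2-SVP in the gas phase.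

How high is the climb, then? The calculation gives a barrier that comes to 26.9 kcal/mol above the complex of the two partners, in electronic energy at ωB97M-V/def2-TZVP//B3LYP-D3(BJ)/def2-SVP in the gas phase. Where does the step end? The path closes with a reaction energy of -26.9 kcal/mol between the minima at the two ends of the path, in electronic energy at ωB97M-V/def2-TZVP//B3LYP-D3(BJ)/def2-SVP in the gas phase.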